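`COc1ccc([C:1]#[N+:4][S-:6])cc1.[CH:8]#[CH:2]`

Which groups sit on the reacting atoms? Acetylene, `[CH:8]#[CH:2]`, is the same in all five members, and its two carbons C8 and C2 bear hydrogen alone. The other molecule is a chain of three atoms, C1, N4 and S6, drawn with a triple bond from C1 to N4, a positive formal charge on N4 and a negative formal charge on S6. N4 and S6 carry no further group. The position that varies is the group on C1, which is itself a reacting atom: 4-methoxyphenyl in `COc1ccc([C:1]#[N+:4][S-:6])cc1`, methyl in `CC#[N+][S-]`, hydrogen in `C#[N+][S-]`, tert-butyl in `CC(C)(C)C#[N+][S-]` and phenyl in `[S-][N+]#Cc1ccccc1`.

How do these groups sort as drawn? Hydrogen stands alone. Methyl and tert-butyl reach C1 through a saturated carbon, while phenyl and 4-methoxyphenyl reach it through a ring carbon. In the 4-methoxyphenyl group the oxygen stands at the ring position opposite the bond to C1.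

Which bonds change? For the 4-methoxyphenyl member the labelled reaction is `COc1ccc([C:1]#[N+:4][S-:6])cc1.[CH:8]#[CH:2]>>COc1ccc(-[c:1]2[n:4][s:6][cH:2][cH:8]2)cc1`. In every member C1-C8 forms and S6-C2 forms in the same step. Each product is a five-membered ring of three carbons, one nitrogen and one sulfur, with the varied group on the carbon next to nitrogen.

How should the group on C1 order the barriers? The forecaster reasoned that the barrier would depend on the cost of bending the linear chain and on how easily its ends would reach acetylene. With nothing attached to C1, the hydrogen member should bend most cheaply and should have the lowest barrier. A methyl group was expected to add a small demand and to raise the barrier a little. The forecaster thought that the tert-butyl group would cost more again and would sit above methyl. The forecaster argued that the aryl groups would stabilise the linear reactant through conjugation more than the bent transition state, so the barrier should climb beyond the alkyl cases. The 4-methoxyphenyl member was expected to sit slightly below phenyl, because its donation of electron density should partly offset that penalty.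

What does the calculation make of the five barriers? The level is ωB97M-V/def2-TZVP//B3LYP-D3(BJ)/def2-SVP in the gas phase and the energies are given in electronic energy, unless something else is named; a barrier is counted from the separated molecules. On their ordering, the blind forecast that the barriers would rise in the order the hydrogen member, the methyl member, the tert-butyl member, the 4-methoxyphenyl member and the phenyl member stays open: the calculation does not settle it: in rising order of the barrier in electronic energy above the separated molecules at ωB97M-V/def2-TZVP//B3LYP-D3(BJ)/def2-SVP in the gas phase: the hydrogen member, 9.7 kcal/mol, and the tert-butyl member, 10.1 kcal/mol, and the phenyl member, 10.3 kcal/mol, and the methyl member, 10.4 kcal/mol, and the 4-methoxyphenyl member, 10.6 kcal/mol, about the same. Across the series this comes to a range of 0.9 kcal/mol between the lowest and the highest value of the barrier in electronic energy above the separated molecules at ωB97M-V/def2-TZVP//B3LYP-D3(BJ)/def2-SVP in the gas phase in the series. Beside it stands a range of 1.1 kcal/mol between the lowest and the highest value of the barrier in electronic energy above the separated molecules at B3LYP-D3(BJ)/def2-SVP in the gas phase in the series.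

Now the reaction energies, taken member by member. Ring closure of the 4-methoxyphenyl member comes with a reaction energy for the 4-methoxyphenyl member of -87.1 kcal/mol in electronic energy between the separate, relaxed molecules of the two sides at ωB97M-V/def2-TZVP//B3LYP-D3(BJ)/def2-SVP in the gas phase. Next comes a reaction energy for the methyl member of -87.1 kcal/mol in electronic energy between the separate, relaxed molecules of the two sides at ωB97M-V/def2-TZVP//B3LYP-D3(BJ)/def2-SVP in the gas phase. The parent ring has a reaction energy for the hydrogen member of -91.6 kcal/mol in electronic energy between the separate, relaxed molecules of the two sides at ωB97M-V/def2-TZVP//B3LYP-D3(BJ)/def2-SVP in the gas phase. For the tert-butyl product the calculation has a reaction energy for the tert-butyl member of -86.7 kcal/mol in electronic energy between the separate, relaxed molecules of the two sides at ωB97M-V/def2-TZVP//B3LYP-D3(BJ)/def2-SVP in the gas phase. The phenyl product stands at a reaction energy for the phenyl member of -88.1 kcal/mol in electronic energy between the separate, relaxed molecules of the two sides at ωB97M-V/def2-TZVP//B3LYP-D3(BJ)/def2-SVP in the gas phase.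

How far apart are the reacting atoms at the saddle point? The optimised structures have C1-C8 at 2.27 Å and S6-C2 at 2.75 Å at the transition state of the 4-methoxyphenyl member, beside C1-C8 at 2.27 Å and S6-C2 at 2.80 Å at the transition state of the methyl member. Then come C1-C8 at 2.27 Å and S6-C2 at 2.87 Å at the transition state of the hydrogen member and C1-C8 at 2.30 Å and S6-C2 at 2.78 Å at the transition state of the tert-butyl member. The remaining structure has C1-C8 at 2.28 Å and S6-C2 at 2.77 Å at the transition state of the phenyl member.

How far have the new bonds come by then? For this question, the bond orders are of Wiberg's kind, in the IAO basis, at B3LYP-D3(BJ)/def2-SVP. The transition state is early in all five members. On average the two forming bonds stand at 19% of their change in bond order at the transition state of the 4-methoxyphenyl member, and on average the two forming bonds stand at 18% of their change in bond order at the transition state of the methyl member. On average the two forming bonds stand at 18% of their change in bond order at the transition state of the hydrogen member, and on average the two forming bonds stand at 18% of their change in bond order at the transition state of the tert-butyl member. On average the two forming bonds stand at 19% of their change in bond order at the transition state of the phenyl member.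

How evenly do the two bonds change? The computed structures carry a synchronicity of 0.95 at the transition state of the 4-methoxyphenyl member, a synchronicity of 0.95 at the transition state of the methyl member and a synchronicity of 0.91 at the transition state of the hydrogen member. Next to these stand a synchronicity of 0.96 at the transition state of the tert-butyl member and a synchronicity of 0.94 at the transition state of the phenyl member. At the transition state of the hydrogen member, C1-C8 and S6-C2 are about equally far along.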